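Read the drawing for what sits on and next to the reacting atoms: `CC(=O)N(C)[C:7]([S:8][CH2:5][CH:4]=[CH2:3])=[CH2:9]>>CC(=O)N(C)[C:7](=[S:8])[CH2:9][CH2:3][CH:4]=[CH2:5]`. As drawn, from left to right, this step is a Claisen-type [3,3]-sigmatropic rearrangement of an allyl vinyl or allyl aryl ether, sulfide or amine. In the reactant `[CH2:3]=[CH:4][CH2:5][S:8][C:7](=[CH2:9])N(C)C(C)=O`, C7 carries a nitrogen, S8 and, through a double bond, the methylene end C9. The nitrogen on C7 bears a methyl group and an acetyl group. S8 links C7 to an allyl group, whose chain runs from C5, a methylene bonded to S8, through C4, a carbon with one hydrogen, to C3, the methylene end of its double bond. C3 and C9 each carry two hydrogens and no other group. The product `[CH2:5]=[CH:4][CH2:3][CH2:9][C:7](=[S:8])N(C)C(C)=O` is a thioamide, with S8 as the thiocarbonyl sulfur on C7, and its nitrogen stands between C7 and the carbonyl carbon of the acetyl group. C7 also bears a chain of four carbons, C9, C3, C4 and C5, that ends in a double bond. C9-C3 forms between the two methylene ends, and S8-C5 breaks. C7-S8 rises to a double bond, C9-C7 drops to a single bond, C4-C3 drops to a single bond, and C5-C4 rises to a double bond. Nothing was optimised in a solvent model: the gas-phase geometries are kept, and the energy in such a model is computed on them as they are; every barrier is taken from the reactant at its lowest located minimum; one level serves throughout, B3LYP-D3(BJ)/def2-SVP, and the energies are electronic. This step's barrier is 19.1 kcal/mol in the gas phase and 18.0 kcal/mol in a conductor-like polarizable continuum model of acetonitrile: a change of -1.1 kcal/mol. Taking the 2,229 counted steps of the class together, this change of medium moves the barrier by -1.2 kcal/mol in the median; -2.1 kcal/mol to -0.2 kcal/mol covers eight of ten steps; this step belongs to those counted and lies within that span. Where a further step of this class comes in, its barrier in the gas phase less 1.2 kcal/mol stands for the one in the conductor-like model of acetonitrile, the margin being 1.0 kcal/mol, the span's greatest distance from the median; the margin is on the shift alone, not on how true the continuum model is; more than half of the median shift is margin here (1.0 kcal/mol of 1.2 kcal/mol): the direction carries to a further step, the size much less so. Taking this step as the case, 19.1 kcal/mol less 1.2 kcal/mol is 17.9 kcal/mol; the calculation in the conductor-like model of acetonitrile gives 18.0 kcal/mol; the two lie 0.1 kcal/mol apart, inside the margin; had nothing been taken off, 1.1 kcal/mol would lie between the two.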